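How high is the climb from this open chain to its ring? I write the step down: `FC(F)(F)[C:4](=[CH2:7])[N-:1][N+:5]#[C:6]C(F)(F)F>>FC(F)(F)[C:4]1=[N:1][N:5]=[C:6](C(F)(F)F)[CH2:7]1`. The step drawn here, read from left to right, is a 1,5-electrocyclisation of an N-vinyl nitrile imine.

I start on the left and walk along the chain. C7 is a methylene end, double-bonded to C4. C4 carries a trifluoromethyl group and is bonded to N1. N1 bears the formal negative charge. N5 bears the formal positive charge and is triple-bonded to C6. C6 carries the second trifluoromethyl group. So each closing end has a partner atom in the chain, and one of the closing atoms holds a trifluoromethyl group directly.

Now the right side. The product is a five-membered ring with two nitrogens next to each other.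

What changes in the drawing? C6-C7 forms. That is the one new bond. C4-C7 drops to a single bond. N1-C4 rises to a double bond. C6-N5 is drawn triple on the left and double on the right. N1-N5 is drawn single on both sides.

I have my questions. How close are the two ends at the saddle point? How far has the new bond come? What has happened to the bonds along the chain? What do the closing carbons do with their charge?

Distance comes next. The optimised structure has C6-C7 at 2.39 Å at the transition state, against C6-C7 at 1.50 Å at the product end of the path.

Now bond orders. By bond order is meant the Wiberg bond order in the IAO basis, by charge the IAO charge, at B3LYP-D3(BJ)/def2-SVP. For the new bond the calculation finds a C6-C7 bond order of 0.34 at the transition state. In terms of progress, C6-C7 has made 27% of its change in bond order.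

I turn to the chain. Here I see an N1-C4 bond order of 1.32 and a C4-C7 bond order of 1.54. I also read a C6-N5 bond order of 2.01 and an N1-N5 bond order of 1.39.

C7 is the methylene end, and C6 is the carbon of the triple bond. What happens to their charges on the way to the saddle point? At one end the calculation has -0.09 e on C6 at the reactant end of the path and -0.01 e on C6 at the transition state. At the other end I find -0.30 e on C7 at the reactant end of the path and -0.32 e on C7 at the transition state.

Where on the path does this structure lie? The transition state is early. And how many stages are there? The path runs in one stage.

That leaves the energy. The setting, unless another is named: electronic energy, PBE0-D3(BJ)/def2-SVP//B3LYP-D3(BJ)/def2-SVP, the gas phase, with a barrier measured from the minimum at the reactant end of the path. The ring closure has to pass a barrier of 19.2 kcal/mol at PBE0-D3(BJ)/def2-SVP//B3LYP-D3(BJ)/def2-SVP in the gas phase, in electronic energy, above the minimum at the reactant end of the path.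

Where does the step end? The ring closes with a -45.2 kcal/mol reaction energy at PBE0-D3(BJ)/def2-SVP//B3LYP-D3(BJ)/def2-SVP in the gas phase, in electronic energy, between the minima at the two ends of the path.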